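`CC[C:5]#[N+:1][N-:9]C.C/[CH:8]=[CH:3]\OC(F)(F)F`

What happens in this ring closure when the group on C3 is trifluoromethoxy, and what happens when it is cyanomethyl?

Start with the drawing. The trifluoromethoxy member is `CC[C:5]#[N+:1][N-:9]C.C/[CH:8]=[CH:3]\OC(F)(F)F>>CC[C:5]1=[N:1][N:9](C)[C@@H:8](C)[C@H:3]1OC(F)(F)F`. Its alkene is `C/[CH:8]=[CH:3]\OC(F)(F)F`, and the oxygen of the group sits directly on C3, one of the two alkene carbons. The cyanomethyl member uses the alkene `C/[CH:8]=[CH:3]\CC#N`, where a methylene carbon sits on C3 and carries the cyano group. C8 bears a methyl group in both alkenes. The partner is the same in both members: `CC[C:5]#[N+:1][N-:9]C`, drawn with a positive charge on N1 and a negative one on N9. C5 bears an ethyl group and N9 bears a methyl group. C5-C3 forms at the varied carbon, N9-C8 forms at the other alkene carbon, and a ring of five atoms closes. The change sits directly on a reacting atom, the carbon that C5 must reach.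

Someone reasoning from these drawings alone would start with the electrons. The forecaster reasoned that C5 would attack as a nucleophile and would seek an electron-poor alkene. It expected the cyano group to act only slightly on the double bond, because a saturated carbon would stand between them. The forecaster thought the oxygen lone pair would push electron density into the double bond and would make C3 a poor site for C5. The forecaster concluded that the cyanomethyl alkene would have the lower barrier, and it guessed a size for the gap.

Here the level is ωB97M-V/def2-TZVP//B3LYP-D3(BJ)/def2-SVP in the gas phase, energies are told in electronic energy and a barrier is measured from the separated molecules, save where something else is named. The blind forecast that the cyanomethyl member would have the lower barrier holds: the barrier in electronic energy above the separated molecules at ωB97M-V/def2-TZVP//B3LYP-D3(BJ)/def2-SVP in the gas phase for the trifluoromethoxy member, 6.6 kcal/mol, is higher than that for the cyanomethyl member, 4.4 kcal/mol. Concerning the size of the gap, the blind forecast of 2.5 kcal/mol for the gap by which the cyanomethyl member would lie below the other, both barriers taken in electronic energy above the separated molecules at ωB97M-V/def2-TZVP//B3LYP-D3(BJ)/def2-SVP in the gas phase, came out 0.3 kcal/mol too large, which counts as a hit. In the calculation, the barrier in electronic energy above the separated molecules at ωB97M-V/def2-TZVP//B3LYP-D3(BJ)/def2-SVP in the gas phase of the trifluoromethoxy member lies 2.2 kcal/mol above that of the cyanomethyl member.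

Now look at each member's transition state, one bond at a time. Bond orders are Wiberg bond orders in the IAO basis and charges are IAO charges, at B3LYP-D3(BJ)/def2-SVP. The transition state is early in both members.

The varied group stands on C3. The bond to look at now is C5-C3. C5-C3 at the transition state of the cyanomethyl member, 2.38 Å, is longer than that bond at the transition state of the trifluoromethoxy member, 2.32 Å. At the other alkene carbon, N9-C8 at the transition state of the trifluoromethoxy member, 2.37 Å, is longer than that bond at the transition state of the cyanomethyl member, 2.30 Å. How evenly do the two bonds change? At the transition state of the cyanomethyl member, N9-C8 and C5-C3 are about equally far along, and C5-C3 and N9-C8 are about equally far along at the transition state of the trifluoromethoxy member.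

Stay on the varied carbon for a moment and read its charge. Here the charge on C3 at the transition state of the cyanomethyl member, -0.18 e, is more negative than that at the transition state of the trifluoromethoxy member, -0.02 e. For the other reacting atoms, the two members are about the same in the charge on C5, the charge on N9 and the charge on C8, all at the transition state. Where the step ends, the reaction energy in electronic energy between the separate, relaxed molecules of the two sides at ωB97M-V/def2-TZVP//B3LYP-D3(BJ)/def2-SVP in the gas phase for the cyanomethyl member, -72.4 kcal/mol, is lower than that for the trifluoromethoxy member, -71.2 kcal/mol.

Does the barrier go along with the C5-C3 distance at the transition state?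

In this pair the lower barrier in electronic energy above the separated molecules at ωB97M-V/def2-TZVP//B3LYP-D3(BJ)/def2-SVP in the gas phase goes with the longer C5-C3 distance at the transition state.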